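`C=[CH:5][CH2:6][CH:7]=O`

The aldehyde group of the reactant sits on C7. Next to it stands the methylene group C6, and beyond that lies C5, which carries a terminal methylene through a double bond and also bears the hydrogen H5. The oxygen stays on C7 on both sides of the step as drawn: `C=[CH:5][CH2:6][CH:7]=O>>C=[C:5]=[CH2:6].O=[CH2:7]`

Which bonds have to change? The C5-H5 bond breaks, the C7-H5 bond forms, the C6-C7 bond breaks, and C6-C5 rises to a double bond. The hydrogen H5 thus ends on C7, and the chain ends up as two molecules, `C=C=C` and `C=O`.

Where does the saddle point come from? At the saddle point the reacting atoms H5, C5, C6 and C7 form a ring of four atoms. That structure and the minima on both sides were optimised at B3LYP-D3(BJ)/def2-SVP in the gas phase, and every other level is a single point on those geometries.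

What does each other level do to the barrier, and what value does the barrier take at each one? What follows is electronic energy at B3LYP-D3(BJ)/def2-SVP in the gas phase wherever nothing else is named, with each barrier counted from the minimum at the reactant end of the path.

The dispersion term comes up for settling next. At B3LYP-D3(BJ)/def2-SVP, in electronic energy, the D3(BJ) dispersion term moves the barrier, counted from the minimum at the reactant end of the path, by 0.0 kcal/mol, which counts as about the same.

One further level remains to be settled. Set against B3LYP-D3(BJ)/def2-SVP, ωB97M-V/def2-TZVP//B3LYP-D3(BJ)/def2-SVP raises the barrier, counted from the minimum at the reactant end of the path, by 2.0 kcal/mol, both in electronic energy in the gas phase.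

With both shifts settled, the barriers themselves can be asked for. With the saddle point and the minima on both sides kept as optimised at B3LYP-D3(BJ)/def2-SVP, the barrier in electronic energy above the minimum at the reactant end of the path in the gas phase comes to 87.6 kcal/mol at B3LYP-D3(BJ)/def2-SVP, 87.6 kcal/mol at B3LYP/def2-SVP and 89.7 kcal/mol at ωB97M-V/def2-TZVP.

One question remains: how far apart in energy do the two ends of the path lie, with `C=CCC=O` on one side and the two separate molecules on the other? For the geometry's own level the calculation gives a 39.2 kcal/mol reaction energy in electronic energy between the minima at the two ends of the path at B3LYP-D3(BJ)/def2-SVP in the gas phase. Next comes a 38.1 kcal/mol reaction energy in electronic energy between the minima at the two ends of the path at B3LYP/def2-SVP//B3LYP-D3(BJ)/def2-SVP in the gas phase. Then comes a 38.8 kcal/mol reaction energy in electronic energy between the minima at the two ends of the path at ωB97M-V/def2-TZVP//B3LYP-D3(BJ)/def2-SVP in the gas phase.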